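Let us put the step on the board: `C[C:4](C)(c1ccc(F)cc1)[C:3](=O)[N-:7][Br:6]>>C[C:4](C)(c1ccc(F)cc1)[N:7]=[C:3]=O.[Br-:6]`. The step drawn here, read from left to right, is a Hofmann rearrangement of an N-haloamide anion to an isocyanate and a halide ion.

Look at what surrounds the reacting atoms. C4 carries two methyl groups, a fluorophenyl ring and the carbonyl carbon C3. C3 bears the oxygen and is joined to N7. N7 holds the formal negative charge and the bromine Br6.

Now compare the two sides of the drawing. C4 has to leave C3 and attach to N7, so C4-N7 forms and C4-C3 breaks. N7-Br6 breaks too, and the bromine departs as a bromide ion. C3-N7 rises to a double bond. That makes one bond forming and two breaking. Does the bromine go before C4 arrives at N7, or do these changes run through one saddle point? How far has each bond come there, and how high is the climb?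

Let us go to the saddle point. The optimised structure has C4-N7 at 2.28 Å and C4-C3 at 1.87 Å and N7-Br6 at 2.48 Å at the transition state. To set these against the ends of the path, the reactant has C4-C3 at 1.58 Å at the reactant end of the path and N7-Br6 at 1.96 Å. The product has C4-N7 at 1.45 Å at the product end of the path.

How far has each bond travelled? Here by bond order is meant the Wiberg bond order in the IAO basis, by charge the IAO charge, at B3LYP-D3(BJ)/ma-def2-SVP (with p functions on hydrogen). Take the forming bond: C4-N7 has made 18% of its change in bond order at the transition state. On the breaking side, C4-C3 has made 47% of its change in bond order, and N7-Br6 has made 60% of its change in bond order. The three forming and breaking bonds have made 42% of their change in bond order on average, and this is a central transition state. Along the path the bonds change in one stage. As for the sequence, along the path C4-N7 lags behind N7-Br6.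

Where does the negative charge go as the bromine departs? The calculation places -0.58 e on N7 at the reactant end of the path and -0.11 e on Br6. The saddle point carries -0.38 e on N7 at the transition state and -0.64 e on Br6.

So how high is the climb? What follows is electronic energy at ωB97M-V/def2-TZVP on geometries from B3LYP-D3(BJ)/ma-def2-SVP (with p functions on hydrogen) in a conductor-like polarizable continuum model of water, with each barrier counted from the reactant at its lowest located minimum, wherever nothing else is named; the geometries were optimised in that medium too. For this rearrangement the calculation gives a 21.4 kcal/mol barrier in electronic energy above the reactant at its lowest located minimum at ωB97M-V/def2-TZVP//B3LYP-D3(BJ)/ma-def2-SVP (with p functions on hydrogen) in a conductor-like polarizable continuum model of water.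

And where does the step end? The two sides are separated by a reaction energy of -40.5 kcal/mol in electronic energy between the separate, relaxed molecules of the two sides at ωB97M-V/def2-TZVP//B3LYP-D3(BJ)/ma-def2-SVP (with p functions on hydrogen) in a conductor-like polarizable continuum model of water.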